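The tert-butyl member: `CC(C)(C)[CH2:9][S:2][S@@:1](C)=[O:3]>>C[S:1][OH:3].CC(C)(C)[CH:9]=[S:2]`. The phenyl member: `C[S@:1](=[O:3])[S:2][CH2:9]c1ccccc1>>C[S:1][OH:3].c1ccc([CH:9]=[S:2])cc1`. Taken from left to right as drawn, each of the two reactions is a syn elimination of a thiosulfinate over five centres, giving a thiocarbonyl compound and a sulfenic acid.

Both members start from the same stretch of atoms, and the same atoms react in each. On the left-hand side stands one molecule, a thiosulfinate: S1 carries a methyl group and a double bond to O3 and is joined to S2, S2 is joined to C9, and C9 holds H9. On the right-hand side stand two molecules. One is the sulfenic acid, the same for both members, with S1 bonded to O3 and O3 bonded to the former H9. The other is the thiocarbonyl compound, with C9 double-bonded to S2. The right-hand side has one new bond, H9-O3. Two bonds are gone: H9-C9 and S2-S1. C9-S2 rises to a double bond, and S1-O3 drops to a single bond. The one group that is changed is the group on C9: a tert-butyl group in the tert-butyl member, a phenyl group in the phenyl member. On each side it sits directly on C9, an atom whose bonds change, and on the right-hand side it belongs to the thiocarbonyl compound.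

Reactants and products keep the structures optimised at B3LYP-D3(BJ)/def2-SVP, where their harmonic frequencies are computed as well; lower means more negative or less positive, and a lower member is named only where the two differ by more than 1.0 kcal/mol; a reaction energy is, for both members, the difference between the separate, relaxed molecules of the two sides, left-hand side subtracted from right-hand side; neither the level nor the medium changes: each number is a reaction energy at B3LYP-D3(BJ)/def2-SVP in the gas phase; each free energy is that of ideal gases at 1 atm and 298.15 K; where one molecule becomes two, vibration is traded for the free motion of a further molecule, and the entropy so gained puts the reaction energy in free energy below the electronic one. Taken in electronic energy, the reaction energy is 17.3 kcal/mol in the tert-butyl member's case and 12.6 kcal/mol in the phenyl member's; the two differ by 4.7 kcal/mol, with the phenyl member the lower. For the reaction energy in free energy the calculation returns 2.9 kcal/mol for the tert-butyl member and -1.7 kcal/mol for the phenyl member; the two differ by 4.6 kcal/mol, with the phenyl member the lower. On paper, the phenyl member's reaction forwards and the tert-butyl member's backwards add up to an exchange, whose energy is the phenyl member's reaction energy less the tert-butyl member's. The shifts from electronic energy to free energy are -14.4 kcal/mol (the tert-butyl member) and -14.3 kcal/mol (the phenyl member); the difference between the two changes by 0.1 kcal/mol, from -4.7 kcal/mol to -4.6 kcal/mol. From 64 reactions of this class 82 pairs were formed and counted: this change of the kind of energy shifts a reaction energy by 13.8 kcal/mol and the difference within a pair by 0.3 kcal/mol, median sizes; in eight pairs out of ten the difference changes by at most 0.7 kcal/mol; ranking is possible in electronic energy for 65 pairs: in free energy the ranking comes out the same in 63, opposite in none, too close to call in 2; the pairs counted for the class include this pair. For a pair of the class that was not counted, estimate the difference in free energy by the one in electronic energy; eight times out of ten the two lie within 0.7 kcal/mol; the lower member stays the lower in 63 of 65 pairs that can be ranked; a difference changes by 0.3 kcal/mol in the median, a reaction energy on its own shifts by 13.8 kcal/mol: at least twice as much; whether the harmonic treatment is right in itself, these counts do not say. The rule, applied to this pair, misses by 0.1 kcal/mol, within the 0.7 kcal/mol allowed; in electronic energy as in free energy, the lower reaction energy belongs to the phenyl member.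

How often such an estimate holds was counted on some computed cases of the class; for further cases it may hold less often.

Oxidised sulfur needs a larger basis than def2-SVP. The electronic reaction energies are better taken from ωB97M-V/def2-TZVP, which on the same geometries gives +20.4 kcal/mol for the tert-butyl member and +18.7 kcal/mol for the phenyl member. In free energy that makes +4.4 kcal/mol for the phenyl member, which is uphill, not downhill.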